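`N#CC[S@:6]([S:2][CH3:4])=[O:5]>>[CH2:4]=[S:2].N#CC[S:6][OH:5]`

`c1coc([S@@:6]([S:2][CH3:4])=[O:5])c1>>[CH2:4]=[S:2].c1coc([S:6][OH:5])c1`

Taken from left to right as drawn, each of the two reactions is a syn elimination of a thiosulfinate over five centres, giving a thiocarbonyl compound and a sulfenic acid.

Both members have one thiosulfinate molecule on the left-hand side and two molecules on the right-hand side, and the reacting atoms carry the same labels in each. On the left-hand side, S6 bears O5 and is bonded to S2, S2 bears the methyl carbon C4, and H4 is one of the hydrogens on C4. On the right-hand side stand the thiocarbonyl compound, made of C4 and S2, and the sulfenic acid, in which S6 is bonded to O5 and O5 to the former H4. The H4-O5 bond is new on the right-hand side; the H4-C4 and S2-S6 bonds are gone. As drawn, C4-S2 rises to a double bond and S6-O5 drops to a single bond. The one group changed is the group on S6: cyanomethyl in the cyanomethyl member, 2-furyl in the 2-furyl member. It sits on S6, an atom whose bonds change, on each side, and on the right-hand side it belongs to the sulfenic acid.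

Structures are not part of the comparison: reactants and products are the gas-phase ones in both media; the level B3LYP-D3(BJ)/def2-SVP and electronic energy are common to the four reaction energies; right-hand side less left-hand side, taken between the separate, relaxed molecules of the two sides: that is either member's reaction energy; a difference of 1.0 kcal/mol or less is too close to call; above that, the lower reaction energy is the more negative or less positive one.

For the reaction energy in the gas phase the calculation returns 19.6 kcal/mol for the cyanomethyl member and 16.2 kcal/mol for the 2-furyl member: the 2-furyl member is lower in reaction energy by 3.4 kcal/mol.

In a conductor-like polarizable continuum model of toluene the cyanomethyl member shows a reaction energy of 18.6 kcal/mol, the 2-furyl member one of 15.0 kcal/mol: a difference of 3.6 kcal/mol, and the 2-furyl member lies lower.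

On paper, the 2-furyl member's reaction forwards and the cyanomethyl member's backwards add up to an exchange, whose energy is the 2-furyl member's reaction energy less the cyanomethyl member's.

The step from the gas phase to the conductor-like model of toluene changes the reaction energy of the cyanomethyl member by -1.0 kcal/mol and that of the 2-furyl member by -1.2 kcal/mol; the difference reads -3.4 kcal/mol in the gas phase and -3.6 kcal/mol in the conductor-like model of toluene and so changes by 0.2 kcal/mol.

From 64 reactions of this class 82 pairs were formed and counted: the median shift of a reaction energy is 1.2 kcal/mol in size, the median change of a difference 0.2 kcal/mol; eight in ten differences change by 0.6 kcal/mol or less; a lower member is named in the gas phase in 65 pairs; in the conductor-like model of toluene that member stays lower in 62, gives way in none, and the call is too close in 3; the pairs counted for the class include this pair.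

For a pair of the class that was not counted, no correction is applied: the difference in the gas phase is taken over in the conductor-like model of toluene, and eight times out of ten that misses by 0.6 kcal/mol or less; the ranking is kept in 62 of 65 ranked pairs; single reaction energies are shifted at least twice as much, 1.2 kcal/mol against 0.2 kcal/mol in the median; the accuracy of the continuum model is not what these counts test.

The rule, applied to this pair, misses by 0.2 kcal/mol, within the 0.6 kcal/mol allowed; and the 2-furyl member keeps the lower reaction energy from the gas phase to the conductor-like model of toluene.

How often such an estimate holds was counted on some computed cases of the class; for further cases it may hold less often.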